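Question: for the step `C[C@H:1](C[NH:8][CH:9]=O)[OH:3]>>C[C@@H:1]1C[NH:8]1.O=[CH:9][OH:3]`, what would a reader of the structures alone forecast for the barrier, for C1-N8 and N8-C9 at the saddle point and for the position of the transition state, and what does the calculation give?

The forecaster thought of a four-centre exchange on seeing the structures. It pictured the formyl group moving from nitrogen to oxygen within a single event. The forecaster reasoned that a ring of four reacting atoms would give poor orbital alignment and should therefore cost a great deal. It reasoned that building the three-membered ring should add to that cost. The forecaster judged the amide nitrogen to be a weak nucleophile, and it thought that the methyl group on the carbinol carbon would help only slightly. It argued that the gas phase would offer nothing to carry the charge separation in the ring. The forecaster concluded that the barrier should be very high. The forecaster assumed that the products would lie above the reactant, and it inferred that the transition state should be late. It expected the new bond from carbon to nitrogen to be fairly short already, and it expected the bond from nitrogen to the formyl carbon to be stretched a good deal.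

Now the structures themselves. The reactant is `C[C@H:1](C[NH:8][CH:9]=O)[OH:3]`; the products are `C[C@@H:1]1C[NH:8]1` and `O=[CH:9][OH:3]`. Four bonds change: C1-N8 forms, O3-C9 forms, C1-O3 breaks and N8-C9 breaks. The atoms C1, O3, C9 and N8 make up a ring of four atoms at the transition state.

The geometry comes before anything else. The calculation gives C1-O3 at 1.41 Å in the reactant as the data set optimised it and N8-C9 at 1.34 Å. At the saddle point it gives 2.15 Å for C1-N8 and 1.54 Å for O3-C9 and 2.41 Å for C1-O3 and 1.49 Å for N8-C9 at the transition state. The vibrational analysis there gives a single imaginary frequency of 380i cm-1. On the product side the calculation gives C1-N8 at 1.46 Å in the products as the data set optimised them together and O3-C9 at 1.34 Å.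

How far has each bond come? A word on definitions: charges are IAO charges and bond orders are Wiberg bond orders in the IAO basis, at B3LYP-D3(BJ)/def2-SVP on the data set's geometries. For the two bonds that break, C1-O3 stands at 80% of its change in bond order at the transition state, and N8-C9 stands at 33% of its change in bond order. For the two bonds that form, C1-N8 stands at 39% of its change in bond order, and O3-C9 stands at 64% of its change in bond order. Over the whole set, on average the four forming and breaking bonds stand at 54% of their change in bond order. The calculation also gives a synchronicity of 0.78 at the transition state.

How high is the barrier? For all energies, the level is ωB97X-D3/def2-TZVP in the gas phase and the energies are given in electronic energy, unless something else is named; a barrier is counted from the reactant as the data set optimised it. The energies at ωB97X-D3/def2-TZVP are those of the data set of Grambow, Pattanaik and Green; the set checked that the motion of the imaginary mode fits the bonds that change and reports no path followed down from the saddle point; bond orders, charges and any energy named at B3LYP-D3(BJ)/def2-SVP are ours, on the data set's geometries. The calculation gives a 93.1 kcal/mol barrier in electronic energy at ωB97X-D3/def2-TZVP in the gas phase (above the reactant as the data set optimised it). For the two sides it gives a reaction energy of 27.2 kcal/mol in electronic energy at ωB97X-D3/def2-TZVP in the gas phase (between the two sides as the data set optimised them). For the back reaction it gives a reverse barrier of 65.9 kcal/mol in electronic energy at ωB97X-D3/def2-TZVP in the gas phase (above the products as the data set optimised them together, as one complex).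

The verdicts, item by item. On the barrier: the blind forecast of 55.0 kcal/mol for the barrier in electronic energy at ωB97X-D3/def2-TZVP in the gas phase (above the reactant as the data set optimised it) came out 38.1 kcal/mol too low. On the bond that closes the small ring: the blind forecast of 2.05 Å for C1-N8 at the transition state came out 0.10 Å too short, which counts as a hit. On the amide bond: the forecast of 1.75 Å for N8-C9 came out 0.26 Å too long. On the position of the saddle point: the blind forecast that the transition state would be late does not hold: the saddle point is central.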